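How high is the barrier when the two ring systems of this molecule turn past each other about the single bond that joins them? The molecule is `CN(C)C(=O)[CH2:3][n:8]1c2ncccc2[n:5][c:7]1-[c:9]1[c:4]([Cl:1])cc(Cl)c[cH:6]1`. Both geometries and energies were obtained with a neural network potential, OrbMol v2. The left-hand part of the drawing is an imidazole ring fused to a pyridine ring, and C7 is the carbon of the imidazole ring that lies between N8 and N5. C7-C9 links that carbon to a benzene ring, and this bond is the moving part. No bond forms or breaks, and start and end have the same drawing. The step is the passage of two linked aromatic rings through one plane. The side chain on N8 runs through a carbonyl group to a nitrogen with two methyl groups, and H3 belongs to this chain. H6 belongs to the benzene ring, which carries a further chlorine opposite C9. Of the four atoms beside the axis, N8 bears a methylene carbon, N5 is bare, C4 bears a chlorine and C6 bears a hydrogen.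

The drawing leaves several questions open. Which atoms meet in the flat form, and how far must the ring planes turn to reach it? How near do the atoms on each edge come? Do the angle at C7 and the length of the axis give way? Do the two ends differ in energy, and what does the passage cost?

The geometry comes first. In the flat form N8 lines up with C6, and N5 with C4. The angle between the two ring planes goes from about 65° in the form it leaves to 8° at the saddle and to about 65° in the form it reaches. The torsion angle N8-C7-C9-C4 measures -171° in the transition structure. On the edge that holds the side chain, the contact lies between the two named hydrogens. At the saddle point, where N8 meets C6, H3···H6 is down to 2.09 Å. The opposite edge follows. Where N5 passes C4, the nearest approach is N5···Cl1 at 2.85 Å. The potential mimics ωB97M-V/def2-TZVPD. The frame around the moving bond comes next. The angle N5-C7-C9 passes from 125° through 122° at the saddle point to 126°. C7-C9 is 1.48 Å at all three points.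

The energies complete the walk. Gas-phase electronic energy is meant, counted from the first minimum, save where noted. The passage runs through a saddle point 9.9 kcal/mol above the start in electronic energy and carries a barrier of 11.1 kcal/mol in free energy at 298 K, low modes after Grimme. The path was followed from one starting conformer. The end minus the start comes to 0.4 kcal/mol in electronic energy, and the two count as level. In free energy at 298 K, end minus start is 0.5 kcal/mol. Only this passage was computed, not the one that brings N8 past C4.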